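`[CH3:7][OH:9].COC[C:3](C1CCC1)=[O:6]`

The carbonyl carbon C3 of the ketone carries two different groups: a methoxymethyl group, whose methylene carbon is bonded directly to C3, and a cyclobutyl group, attached through one carbon of a four-membered ring. C3 bears no hydrogen, and O6 is bonded to C3 alone. The partner is methanol: C7 bears three hydrogens, H7 among them, and its oxygen O9 bears H9. The reaction as drawn is `[CH3:7][OH:9].COC[C:3](C1CCC1)=[O:6]>>[CH2:7]=[O:9].COC[C@@H:3](C1CCC1)[OH:6]`. As drawn, from left to right, this step is an uncatalysed transfer of two hydrogens from an alcohol to a carbonyl group. All four species are neutral as drawn, and no atom carries a formal charge. Two named hydrogens change partner. H7 is bonded to C7 in methanol and to C3 in the product: the C7-H7 bond breaks and the H7-C3 bond forms. H9 is bonded to O9 in methanol and to O6 in the product: the O9-H9 bond breaks and the H9-O6 bond forms. The pairing as drawn is carbon to carbon and oxygen to oxygen, with H7 bonded to a carbon atom on both sides and H9 bonded to an oxygen atom on both sides. C7-O9 rises to a double bond, and C3-O6 drops to a single bond. No carbon-carbon bond forms or breaks, and the methoxymethyl group and the four-membered ring are drawn unchanged. Methanol becomes formaldehyde, in which C7 bears two hydrogens. The ketone becomes a secondary alcohol: C3 now bears the former H7, the hydroxyl oxygen O6 with the former H9, the methoxymethyl group and the cyclobutyl group, four different substituents, and it is drawn with one defined configuration. Counted from the separated molecules: electronic energies, gas phase, geometries from B3LYP-D3(BJ)/def2-SVP throughout. This step's barrier reads 28.5 kcal/mol at M06-2X/def2-TZVP and 29.9 kcal/mol at ωB97M-V/def2-TZVP, a move by +1.4 kcal/mol. In its class, 92 steps computed alike, the same change comes to +1.3 kcal/mol in the median and to between +0.9 kcal/mol and +1.6 kcal/mol in eight of ten: this step lies inside that span. A next step of this class computed alike: its barrier at M06-2X/def2-TZVP plus the class's median, give or take 0.4 kcal/mol, is what to expect at ωB97M-V/def2-TZVP: it held in eight of ten or more of these steps. For this step the sum is 29.8 kcal/mol and the barrier at ωB97M-V/def2-TZVP 29.9 kcal/mol: 0.1 kcal/mol apart, within the allowance; taken as it is, the barrier at M06-2X/def2-TZVP misses that at ωB97M-V/def2-TZVP by 1.4 kcal/mol; this step is one of the 92 steps counted.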